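Start with the ring of atoms in which the bonds change, and read the step as drawn: `O=[S@:2]1[CH2:5][C:8](c2cccnc2)=[CH:9][CH2:7][O:6]1>>O=[S:2]=[O:6].c1cncc([C:8](=[CH2:5])[CH:9]=[CH2:7])c1`. The step drawn here, read from left to right, is a retro-hetero-Diels-Alder loss of sulfur dioxide from a sultine to a diene.

What is the reactant? It is the sultine `O=[S@:2]1[CH2:5][C:8](c2cccnc2)=[CH:9][CH2:7][O:6]1`, a ring of six atoms as drawn: S2, C5, C8, C9, C7 and O6, closed by the bond from O6 back to S2. Walk round it with me. S2 bears an exocyclic oxygen, drawn doubly bonded and without a label, and you see S2 drawn as a stereocentre. It is bonded to C5 on one side and to O6 on the other. C5 is a methylene carbon, and it links S2 to C8. C8 carries a pyridyl group, attached through the ring carbon two bonds from the pyridine nitrogen. C8 is joined by the drawn double bond to C9, which bears one hydrogen. C7 is a second methylene carbon, standing between C9 and O6.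

What do you find on the right? Two molecules. One is sulfur dioxide, `O=[S:2]=[O:6]`, which holds S2, O6 and the unlabelled oxygen. The other is the diene `[CH2:7]=[CH:9][C:8](=[CH2:5])c1cccnc1`, which holds C5, C8, C9 and C7 as a chain of four carbons, with the pyridyl group on C8, an inner carbon of that chain.

Which bonds change? Two break: C5-S2 and C7-O6. The carbon chain and the sulfur unit are joined by those two bonds alone, so the ring opens into two molecules. C5-C8 rises to a double bond. C9-C7 rises to a double bond. C8-C9 drops to a single bond. O6-S2 rises to a double bond.

And what sits at the reacting atoms? C5 and C7 each hold two hydrogens, and C9 holds one. C8 holds the pyridyl group, the one substituent other than hydrogen on the carbons of the ring. S2 keeps its exocyclic oxygen throughout. At the saddle point the reacting atoms form a ring of six atoms, and the shape is endo.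

At B3LYP-D3(BJ)/def2-SVP in the gas phase: electronic energies, counted from the minimum at the reactant end of the path; a bond's progress is the share made of its change in Wiberg bond order between the path's two ends. This step's barrier is 18.9 kcal/mol and its reaction energy +9.7 kcal/mol. At the saddle point C5-S2 measures 2.21 Å (bond order 0.45) and C7-O6 measures 2.02 Å (bond order 0.36). There the two breaking bonds have come 58% of their way on the mean; in its class, 134 steps computed alike, the median is 55% and eight of ten lie between 52% and 57%: this step lies at the upper edge of that span, within a point of its end. Halved at the median of their reaction energies, +6.8 kcal/mol, these steps show a median of 54% at the saddle points of the less uphill half and of 56% in the other half: in this class the bonds have come less far at the saddle points of the less uphill steps; this step is of the more uphill half. Three classes, computed alike and ordered by their median reaction energies, each with that median and, behind it, the median of how far the bonds have come at its saddle points: an oxidation of a sulfide or thiophene at sulfur by a peracid, 79 steps: -42.1 kcal/mol, 26%; a Chapman rearrangement, 132 steps: -18.7 kcal/mol, 46%; this step's class, 134 steps: +6.8 kcal/mol, 55%. Eight of ten or more of the steps of this step's class keep within 3 points of its median; allow for as much on a next step of the class; less far the less uphill that next step is. At the more reliable ωB97M-V/def2-TZVP the median reaction energy for the oxidation of a sulfide or thiophene at sulfur by a peracid would be about -52 kcal/mol in place of -42.1 kcal/mol.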